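The bonds at stake in `O=[C:1]=[CH:2]F.C1CC([CH:7]=[O:5])C1>>O=[C:1]1[C@H:2](F)[C@H:7](C2CCC2)[O:5]1`: C2-C7 forms, C1-O5 forms, C2-C1 drops to a single bond, and C7-O5 drops to a single bond. The step drawn here, read from left to right, is a [2+2] cycloaddition of a ketene with a carbonyl compound to a beta-lactone. So two new bonds have to appear, and two double bonds each give up one of their bonds; every pair of atoms joined at the start stays joined at the end.

Take the left-hand molecule. It is fluoroketene, a short open chain: an unlabelled oxygen double-bonded to C1, and C1 double-bonded to C2. C1 carries nothing beyond those two double bonds. C2 carries one fluorine and one hydrogen, and that fluorine is the one substituent on the ketene.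

The partner is an aldehyde. C7 is its carbonyl carbon, double-bonded to O5, and C7 also carries one hydrogen and a cyclobutyl group, a ring of four carbons attached through one of its members. O5 has no other substituent. The cyclobutyl ring plays no part in the bond changes: all its bonds stand unchanged on both sides of the arrow, and so does the double bond from C1 to the unlabelled oxygen.

The pairing as drawn joins the fluorine-bearing carbon C2 to the aldehyde carbon C7, and the ketene carbon C1 to the aldehyde oxygen O5. What is new in the product is a ring of four atoms, C1, C2, C7 and O5. In it C1 bears the carbonyl oxygen, C2 bears fluorine and hydrogen, and C7 bears hydrogen and the cyclobutyl group. C2 and C7 are both drawn as stereocentres.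

Electronic energies in the gas phase, barriers from the separated molecules; both levels on geometries from B3LYP-D3(BJ)/def2-SVP. The barrier of this step: 16.5 kcal/mol at B3LYP/def2-SVP; 12.0 kcal/mol at B3LYP-D3(BJ)/def2-SVP; the move, -4.5 kcal/mol. Among the 357 steps of its class computed alike the median move is -5.8 kcal/mol; between -7.6 kcal/mol and -4.4 kcal/mol lie eight of ten: this step lies inside that span. For a next step of this class computed alike: add the class's median to the barrier at B3LYP/def2-SVP and allow for 1.8 kcal/mol: so near the sum came to the barrier at B3LYP-D3(BJ)/def2-SVP in eight of ten or more of these steps. On this step itself 16.5 kcal/mol with the median added gives 10.7 kcal/mol, 1.3 kcal/mol from the 12.0 kcal/mol at B3LYP-D3(BJ)/def2-SVP: within that allowance.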